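On seeing `[C:6](#[C:9][NH:4][CH3:8])[NH2:2]>>[H]/[N:4]=[C:9](/[C-:6]=[NH2+:2])[CH3:8]`, the forecaster thought of a methyl group shifting from nitrogen to the neighbouring carbon of the triple bond.

Let us read the drawing together before going any further. On the left, C8 is the methyl carbon bonded to N4, N4 is bonded to C9, C9 is triple-bonded to C6, and C6 carries the amino nitrogen N2. On the right, C8 is bonded to C9, N4 is doubly bound to C9 and keeps its hydrogen, and the drawing puts a negative charge on C6 and a positive charge on N2. So C8-C9 forms and C8-N4 breaks. N4-C9 rises to a double bond, N2-C6 rises to a double bond, and C9-C6 drops to a single bond.

Back to the forecast. The forecaster pictured a three-membered arrangement with C8 bridging N4 and C9. It reasoned that the migrating carbon would have only one pair of electrons to share between two partners. The forecaster argued that nothing on the triple bond would drive the shift, because the amino group on C6 should make C9 electron rich. The forecaster inferred a barrier from these two thoughts and guessed a figure for it. The forecaster judged the product, with its separated charges, to be a less comfortable arrangement than the reactant. It expected a strongly uphill step. It reasoned that the transition state should then resemble the product, and it concluded that the saddle point would be late. The forecaster pictured the carbon-nitrogen bond as already well stretched, and it expected the new carbon-carbon bond to be the longer of the two. It guessed a distance for each of them.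

Now we go through the calculation item by item, starting at the top of the path. The optimised structure there is a saddle point with a single imaginary frequency of 878i cm-1.

Take the old partner of the methyl carbon: the path starts with C8-N4 at 1.45 Å at the reactant end of the path and reaches C8-N4 at 1.94 Å at the transition state. The forecast of 1.95 Å for C8-N4 is 0.01 Å longer than the calculated value and counts as a hit.

Now the new partner: the path ends with C8-C9 at 1.51 Å at the product end of the path, and the saddle point carries C8-C9 at 1.81 Å at the transition state. The forecast of 2.05 Å for C8-C9 is 0.24 Å longer than the calculated value. The guess that the new carbon-carbon bond would be the longer of the two at the saddle point does not hold.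

How far have the bonds come at this point? By bond order is meant the Wiberg bond order in the IAO basis, by charge the IAO charge. Across the saddle point we read C8-C9 with a bond order of 0.51 at the transition state and C8-N4 with a bond order of 0.48. The remaining three bonds on our list carry N2-C6 with a bond order of 1.33, C9-C6 with a bond order of 1.96 and N4-C9 with a bond order of 1.24. Set against the two ends of the path, C8-C9 stands at 50% of its change in bond order, and C8-N4 stands at 55% of its change in bond order. On average the two forming and breaking bonds stand at 52% of their change in bond order. The blind forecast that the transition state would be late does not hold: the saddle point is central.

We can add three details to that look at the saddle point. At the transition state, C8-N4 and C8-C9 are about equally far along, and the calculation assigns a synchronicity of 0.95 at the transition state. In the motion across the saddle point, of the stretching of the two forming and breaking bonds in the imaginary mode, C8-N4 makes up 55%. Along the path the bonds change in one stage.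

Only now do we turn to energies. Barriers are counted from the minimum at the reactant end of the path; unless something else is named they are given in electronic energy, in the gas phase, at B3LYP-D3(BJ)/def2-SVP. Between the two ends, the step comes with a reaction energy of -1.2 kcal/mol in electronic energy between the minima at the two ends of the path at B3LYP-D3(BJ)/def2-SVP in the gas phase. At this level the step is slightly downhill, so the forecast of a strongly uphill step does not hold.

For the climb itself, we begin with a barrier in electronic energy above the minimum at the reactant end of the path at M06-2X/def2-TZVP//B3LYP-D3(BJ)/def2-SVP in the gas phase that comes to 85.3 kcal/mol. Beside it we write a barrier in electronic energy above the minimum at the reactant end of the path at ωB97M-V/def2-TZVP//B3LYP-D3(BJ)/def2-SVP in the gas phase that comes to 82.6 kcal/mol. Our reference figure on the board is a barrier in electronic energy above the minimum at the reactant end of the path at B3LYP-D3(BJ)/def2-SVP in the gas phase that comes to 82.3 kcal/mol. The blind forecast of 55.0 kcal/mol for the barrier in electronic energy above the minimum at the reactant end of the path at B3LYP-D3(BJ)/def2-SVP in the gas phase lies 27.3 kcal/mol under the calculated value.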